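The groups on the reacting atoms can be read straight off the drawing: `CC[N+:2](=[CH2:6])[O-:5].COC(=O)[C:4](C(F)(F)F)=[O:7]>>CC[N:2]1[CH2:6][O:7][C@@:4](C(=O)OC)(C(F)(F)F)[O:5]1`. On the left stands `[CH2:6]=[N+:2]([O-:5])CC`, a nitrone. Its nitrogen, N2, carries an ethyl group and a formal positive charge, and it is double-bonded to C6, a methylene end with two hydrogens and no other substituent. O5, the other end of the nitrone, sits on N2 with a formal negative charge. The partner is `COC(=O)[C:4](=[O:7])C(F)(F)F`, which has no formal charges. Its reacting carbon, C4, is a ketone carbon double-bonded to O7, and it carries a trifluoromethyl group on one side and a methyl ester group on the other. So the ester carbonyl stands directly next to C4, and the three fluorines stand one carbon away from it.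

As drawn, from left to right, this step is a 1,3-dipolar cycloaddition of a nitrone to a carbonyl group.

Now walk through the atoms. C6 and O5 are the two ends of the nitrone, with N2 between them, and C4 and O7 are the two atoms of the ketone carbonyl. Two bonds form in this step. C6-O7 is a new bond: the methylene end of the nitrone joins the carbonyl oxygen. O5-C4 is the other new bond: the nitrone oxygen joins the carbon that holds the trifluoromethyl and ester groups. No bond breaks outright. C6-N2 drops to a single bond, and O7-C4 drops to a single bond. The bonds to the ethyl group, the trifluoromethyl group and the ester group stay as drawn.

The product is `CC[N:2]1[CH2:6][O:7][C@@:4](C(=O)OC)(C(F)(F)F)[O:5]1`, and it has a five-membered ring. Going round that ring, the atoms are N2, C6, O7, C4 and O5, and then N2 again. The formal charges on N2 and O5 are gone: N2 is now a neutral ring nitrogen with three single bonds, to the ethyl group, to C6 and to O5. C6 is a methylene group between N2 and O7. C4 now holds four different groups, namely O5, O7, the trifluoromethyl group and the ester group, and the drawing gives it one definite configuration. The transition state in this calculation has the exo shape, with the ester carbonyl s-cis to the reacting O7-C4 double bond.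

Energies are electronic, at B3LYP-D3(BJ)/def2-SVP in the gas phase, counted from the complex of the two partners; how far a bond has come means the share made of its change in Wiberg bond order between the path's two ends. This step's barrier is 9.0 kcal/mol and its reaction energy -7.8 kcal/mol. At the saddle point C6-O7 measures 1.96 Å (bond order 0.38) and O5-C4 measures 1.75 Å (bond order 0.56). At the saddle point the two forming bonds have come 46% of their way on the mean; its class, 31 steps computed alike, has a median of 47%, with eight of ten from 44% to 49%: this step lies inside that span. These steps split at their median reaction energy, -6.6 kcal/mol: the more downhill half has its saddle points at a median of 46%, the other half at 47%: within a point of each other: in this class the two halves do not part; this step is of the more downhill half. Beside two other classes computed alike, from the most downhill on, each with its median reaction energy and the median of how far the bonds have come at its saddle points: 141 steps of the kind an addition of a singlet carbene to an alkyne (a cyclopropene forms): -64.2 kcal/mol, 26%; 31 steps of the kind a haloboration of an alkyne, boron and the halogen adding to one side over four centres: -13.0 kcal/mol, 41%; this step's own class, 31 steps: -6.6 kcal/mol, 47%. On a next step of this step's class allow for 3 points to either side of the class's median: eight of ten or more of its steps lie within that.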